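Which bonds change in the step `COC(=O)[C:6]#[N+:2][N-:1]C.C[C:3]#[C:5]Br>>COC(=O)[c:6]1[n:2][n:1](C)[c:5](Br)[c:3]1C`, and what barrier does the calculation find for it?

Two bonds have to be made, C6-C3 and N1-C5, and no bond has to be broken outright. What gives way is multiple bonding: the triple bonds C6-N2 and C3-C5 each drop to a double bond in the product as drawn, while N2-N1 stands as a single bond in both drawings. The reactant on the left is a chain of three atoms. C6 carries the ester group and is joined by its triple bond to N2; N2 bears the formal plus charge and is joined to N1, which bears the formal minus charge and a methyl group. The ends of this chain, C6 and N1, take up the new bonds, and N2 in the middle takes none. The second reactant is an alkyne: C3 carries a methyl group and C5 a bromine atom. Each end of the chain meets one end of the alkyne, C6 at C3 and N1 at C5. So a ring closes through C6, N2, N1, C5 and C3, and the product is a pyrazole, a ring of five atoms with two adjacent nitrogens. The formal charges on N2 and N1 are gone in the product as drawn. Every substituent stays on its atom, so the bromine on C5 stands next to the methyl-bearing N1, and the methyl group on C3 stands next to the ester-bearing C6. C6-C3 and N1-C5 form in the same step, and at the saddle point the reacting atoms form a ring of five atoms: C6, N2, N1, C5 and C3. What remains is the barrier to that ring.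

Energies are electronic, at B3LYP-D3(BJ)/def2-SVP; the barrier is counted from the complex of the two partners; each number in a solvent rests on single points at the gas-phase geometries and is set against the gas phase; 0.5 kcal/mol or less counts as about the same. For this step the calculation gives a barrier of 11.7 kcal/mol in the gas phase. With the conductor-like model, acetonitrile raises the barrier by 1.3 kcal/mol; toluene raises it by 0.7 kcal/mol. In the product N2 is bonded to ring atoms alone, C6 and N1. With SMD, acetonitrile raises the barrier by 1.3 kcal/mol; toluene raises it by 0.7 kcal/mol. The double bonds of the drawn ring are C6-N2 and C3-C5. Which of the two continuum models is used, the conductor-like one or SMD, moves the barrier by no more than 0.5 kcal/mol for either solvent. The charges are IAO charges. The labelled atoms are the ring atoms of the product, C6, N2 and N1 from the chain and C3 and C5 from the alkyne, and at them C6-C3 and N1-C5 form while the triple bonds C6-N2 and C3-C5 drop to double bonds. At the transition state the labelled atoms bear 0.17 e less charge, signs aside, than at the reactant end of the path. Take 100 steps computed alike whose labelled atoms bear over 0.10 e less charge, signs aside, at the transition state: acetonitrile in the conductor-like model lowers the barrier in 31 of them, leaves it about the same in 37 and raises it in 32; this step is among the 32 with the higher barrier; in SMD acetonitrile raises this step's barrier.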